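Student: What changes between the two sides of `CC1(C2CC2)CC[C:2](=[O+:1][O-:6])CC1>>CC1(C2CC2)CC[C:2]2(CC1)[O:1][O:6]2`?

Tutor: Start with what is drawn at the reacting atoms. C2 carries no hydrogen, and its double bond runs to O1, which bears a formal positive charge. The terminal oxygen, O6, bears a formal negative charge.

The step drawn here, read from left to right, is a closure of a carbonyl oxide to a dioxirane.

The left-hand molecule is a carbonyl oxide built on a six-membered carbon ring, and the ring carbon opposite C2 bears a methyl group and a cyclopropyl group. The right-hand molecule is the dioxirane. Its new three-membered ring consists of one carbon and two oxygen atoms, and the carbon of that ring is also a member of the six-membered ring, which makes it a spiro centre.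

The one new bond is C2-O6, which forms between the ring carbon and the terminal oxygen. No connection between two atoms is gone on the product side: what is lost is the second bond of C2-O1, which drops to a single bond. The formal charges on O1 and O6 are gone as well, and C2 now carries two single bonds to oxygen in place of one double bond.

Geometries, harmonic frequencies and energies are all computed at B3LYP-D3(BJ)/def2-SVP in the gas phase; in this class one molecule becomes another; both reaction energies are taken between the reactant and the product, each at its lowest located minimum, the reactant side's energy being taken off the product side's; the free energies refer to 298.15 K and to ideal gases at 1 atm each; by the entropy term is meant minus the temperature times the step's change of entropy: plus where entropy falls, minus where it rises. A correction of +1.4 kcal/mol leads from this step's reaction energy of -20.6 kcal/mol in electronic energy to -19.2 kcal/mol in free energy. The number of molecules stays the same, so translation and nearly all rotation carry over: the entropy term alone comes to +0.9 kcal/mol; beside the entropy term stands +0.5 kcal/mol of zero-point energy and thermal enthalpy. Leaving the class aside and counting all 17,607 computed steps in which one molecule becomes another, none larger than 26 non-hydrogen atoms, the corrections have +0.1 kcal/mol as their median, and four in five of them lie from -1.6 kcal/mol to +3.1 kcal/mol; for any such step of a class not counted here the rule by the count of molecules lets the electronic reaction energy stand as the estimate; margin 3.0 kcal/mol. In this class by itself 32 steps are counted: a median correction of +1.1 kcal/mol, with four in five from +0.3 kcal/mol to +1.6 kcal/mol; the step told here stands inside that range. The class's rule gives a further step's reaction energy in free energy as its electronic reaction energy plus 1.1 kcal/mol, and its margin is 0.8 kcal/mol (how far that range reaches from its median: at least four in five of the counted steps stay within that margin); a margin here is on the correction alone, not on the reaction energy's own accuracy; a class whose margin is over half of its median (0.8 kcal/mol on 1.1 kcal/mol) settles the correction's sign in four cases of five and leaves its size between +0.3 kcal/mol and +1.6 kcal/mol: the sign carries over, the amount does not. Here the rule by the count of molecules leaves -20.6 kcal/mol as it stands, and the calculation gives -19.2 kcal/mol: a gap of 1.4 kcal/mol, inside that rule's margin of 3.0 kcal/mol. Worked with the class's median, -20.6 kcal/mol plus 1.1 kcal/mol comes to -19.5 kcal/mol, which lies 0.3 kcal/mol from the computed -19.2 kcal/mol, inside the class's margin of 0.8 kcal/mol; the nearer estimate is the class's.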